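Exam question: for the step `[BH3-:5][NH3+:6].C1CC[C:1](=[O:2])C1>>[BH2:5][NH2:6].C1CC[CH:1]([OH:2])C1`, which bonds change, where on the path does the transition state lie, how high is the barrier, and do the bonds change together or one after the other?

The bonds H6-O2 and H5-C1 form, and the bonds H6-N6 and B5-H5 break. In the same step, C1-O2 drops to a single bond. Both hydrogens that move start on one molecule, `[BH3-:5][NH3+:6]`: H5 sits on B5, H6 sits on N6, and B5 and N6 are bonded to each other. As drawn, B5 carries a formal negative charge and N6 a formal positive one. The other molecule, `C1CC[C:1](=[O:2])C1`, receives both hydrogens. Its carbonyl group is C1 doubly bonded to O2, with C1 a member of the ring and O2 outside it. The drawn ring has five members, all of them carbon. The four remaining ring carbons appear in no bond that changes. H5 ends on C1 and H6 ends on O2, so in `[OH:2][CH:1]1CCCC1` the atom C1 carries a hydrogen and a hydroxyl group. In the other product, `[BH2:5][NH2:6]`, B5 and N6 are still bonded to each other, each with two hydrogens, and the formal charges are gone.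

As drawn, from left to right, this step is a transfer of two hydrogens from an amine borane to a carbonyl group.

Each moving hydrogen has two heavy atoms to deal with: H5 goes from B5 to C1, and H6 goes from N6 to O2. That leaves several questions open. How far have the four bonds to these hydrogens come at a given point of the path? Where does the transition state lie? How high does it stand? Do H6-O2 and H6-N6 change together or one after the other? And what of the pair around H5?

Two conventions come in here. The bond orders are of Wiberg's kind, in the IAO basis and the charges are IAO charges. What follows is electronic energy at B3LYP-D3(BJ)/def2-SVP in the gas phase wherever nothing else is named, with each barrier counted from the complex of the two partners.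

Along the path, what there is to look at is the pair of distances on each moving hydrogen: H6 to N6 and O2, H5 to B5 and C1.

26% into the stretch of the path in which the bonds change, the electronic energy at B3LYP-D3(BJ)/def2-SVP in the gas phase stands at 14.3 kcal/mol above the complex of the two partners; H6-O2 is 1.46 Å long (bond order 0.20), H5-C1 is 1.60 Å long (0.22), H6-N6 is 1.08 Å long (0.69), B5-H5 is 1.26 Å long (0.72).

Next comes the saddle point itself. The transition state lies at 36% of the stretch of the path in which the bonds change, and judged by how far the bond changes have come, the transition state is early. How high does it stand? The calculation gives a 16.4 kcal/mol barrier in electronic energy above the complex of the two partners at B3LYP-D3(BJ)/def2-SVP in the gas phase. Beside it stands a 19.0 kcal/mol barrier in electronic energy above the complex of the two partners at ωB97M-V/def2-TZVP//B3LYP-D3(BJ)/def2-SVP in the gas phase.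

Now the bonds around each hydrogen, pair by pair. Around H6, along the path H6-O2 and H6-N6 change together, and H6-O2 and H6-N6 are about equally far along at the transition state. H6-O2 reaches half of its change at 40% of the stretch of the path in which the bonds change, and H6-N6 reaches half of its change at 40% of that stretch. The pair around H5 has its own numbers. At the transition state, B5-H5 and H5-C1 are about equally far along. B5-H5 reaches half of its change at 37% of the stretch of the path in which the bonds change, and H5-C1 reaches half of its change at 38% of that stretch. For the path as a whole, along the path the bonds change in one stage.

Past the saddle point, the same two hydrogens are the thing to watch, each with its two distances.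

51% into the stretch of the path in which the bonds change, the electronic energy at B3LYP-D3(BJ)/def2-SVP in the gas phase stands at 7.0 kcal/mol above the complex of the two partners; H6-O2 is 1.01 Å long (bond order 0.68), H5-C1 is 1.16 Å long (0.71), H6-N6 is 1.53 Å long (0.20), B5-H5 is 1.55 Å long (0.23). The point at 51% of that stretch is not the path's end: its energy stands 14.1 kcal/mol above the minimum at the product end of the path. The step has a reaction energy in electronic energy between the minima at the two ends of the path at B3LYP-D3(BJ)/def2-SVP in the gas phase that comes to -7.1 kcal/mol.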